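`C[N:2]=[N+:3]=[N-:9].COCC[C:6]#[CH:4]`

Swap one group and leave everything else alone: the substituent on N2 of the azide is a methyl group in `CN=[N+]=[N-]` and an ethyl group in `CCN=[N+]=[N-]`. The partner stays the same in both reactions, the alkyne `[CH:4]#[C:6]CCOC`, with its hydrogen on the end carbon C4 and the methoxyethyl chain on the inner carbon C6. With atom labels, the ethyl member runs `CC[N:2]=[N+:3]=[N-:9].COCC[C:6]#[CH:4]>>CC[n:2]1[n:3][n:9][c:6](CCOC)[cH:4]1`, and the methyl member runs the same way. N2-C4 forms and N9-C6 forms, and a five-membered ring of N2, N3, N9, C6 and C4 closes.

Where does the change sit? The group hangs directly on N2, an atom that takes on a new bond in this step. N9, the atom at the other end of the azide chain, takes on the other new bond and lies two bonds away from N2.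

That leaves some plain questions for anyone planning to swap one azide for the other. What does one extra carbon on N2 do to the barrier? Does the bond at N2 change its length at the transition state? Does the bond at N9 respond as well? Does the finished ring come out any different in energy?

What follows is electronic energy at ωB97M-V/def2-TZVP on geometries from B3LYP-D3(BJ)/def2-SVP in the gas phase, with each barrier counted from the separated molecules, wherever nothing else is named. For this pair of azides, from the methyl member to the ethyl member the barrier in electronic energy above the separated molecules at ωB97M-V/def2-TZVP//B3LYP-D3(BJ)/def2-SVP in the gas phase goes up by 1.8 kcal/mol, from 20.2 kcal/mol to 22.0 kcal/mol.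

Now the transition states, one beside the other. The bond to look at is N2-C4, on the atom that carries the changed group, and N9-C6 stands beside it at the other end of the azide. N2-C4 at the transition state of the methyl member, 2.18 Å, and N9-C6, 2.20 Å, are about the same. The two distances on the other azide: N2-C4 at the transition state of the ethyl member, 2.17 Å, is shorter than N9-C6, 2.21 Å.

How far has each bond come? For that question, bond orders are Wiberg bond orders in the IAO basis, at B3LYP-D3(BJ)/def2-SVP. N2-C4 and N9-C6 are about equally far along at the transition state of the methyl member, and N2-C4 and N9-C6 are about equally far along at the transition state of the ethyl member. Across the pair, the two members are about the same in the N2-C4 distance, the N9-C6 distance, the mean share of their change in bond order that the two forming bonds have made and the synchronicity, all at the transition state. And where on the path does the saddle point sit? Here the transition state is early in both members.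

The step ends at the triazoles `COCC[c:6]1[cH:4][n:2](C)[n:3][n:9]1` and `CC[n:2]1[cH:4][c:6](CCOC)[n:9][n:3]1`, each with its alkyl group on N2, the chain on C6 and the hydrogen on C4. The reaction energy in electronic energy between the separate, relaxed molecules of the two sides at ωB97M-V/def2-TZVP//B3LYP-D3(BJ)/def2-SVP in the gas phase for the methyl member, -76.1 kcal/mol, and that for the ethyl member, -76.1 kcal/mol, are about the same.

Last comes the same pair of barriers from the geometry calculations. The barrier in electronic energy above the separated molecules at B3LYP-D3(BJ)/def2-SVP in the gas phase for the ethyl member, 16.0 kcal/mol, is higher than that for the methyl member, 14.7 kcal/mol.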